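What happens, bond by bond, in the step `C[C:1]#[N+:4][CH2-:6].C1CO[CH:2]=[CH:3]C1>>C[C:1]1=[N:4][CH2:6][C@@H:3]2CCCO[C@H:2]12`, and how high is its barrier?

To begin with the frontier orbitals, partner A is `[CH2-:6][N+:4]#[C:1]C`, which bears C1, N4 and C6, and partner B is `[CH:3]1=[CH:2]OCCC1`, which bears C2 and C3. Partner A has the HOMO of partner A at -5.3 eV at B3LYP-D3(BJ)/def2-SVP and the LUMO of partner A at -0.1 eV at B3LYP-D3(BJ)/def2-SVP. Partner B has the HOMO of partner B at -5.9 eV at B3LYP-D3(BJ)/def2-SVP and the LUMO of partner B at 0.8 eV at B3LYP-D3(BJ)/def2-SVP. Which pairing of an occupied orbital with an empty one lies closer in energy? The gap from the HOMO of partner A to the LUMO of partner B at B3LYP-D3(BJ)/def2-SVP, 6.2 eV, is larger than the gap from the HOMO of partner B to the LUMO of partner A at B3LYP-D3(BJ)/def2-SVP, 5.8 eV.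

The step drawn here, read from left to right, is a 1,3-dipolar cycloaddition of a nitrile ylide to an alkene.

Now the structures. In partner A, C1 carries a methyl group and is triple-bonded to N4, and N4 is bonded to the methylene end, C6; the formal charges are plus on N4 and minus on C6. Partner B is a six-membered ring with one oxygen atom. Its double bond joins C2, which bears the ring oxygen, to C3, which bears a ring methylene group. Two bonds form, C1-C2 and C6-C3, and no bond is drawn as breaking. C2-C3 drops to a single bond. The carbon-nitrogen triple bond of partner A is drawn as a double bond in the product, and the formal charges are gone. The product holds a five-membered ring fused to the six-membered ring of partner B.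

Do the new bonds form in a single stage, how far has each come at the saddle point, and where does that point lie between reactant and product? The path runs in one stage. The saddle point has lengths of 2.30 Å for C1-C2 and 2.53 Å for C6-C3 at the transition state. The product end has C1-C2 measuring 1.53 Å at the product end of the path and C6-C3 measuring 1.54 Å. Charges are IAO charges and bond orders are Wiberg bond orders in the IAO basis, at B3LYP-D3(BJ)/def2-SVP. C1-C2 has covered 28% of the way to its product bond order at the transition state, and C6-C3 has covered 26% of the way to its product bond order. C1-C2 and C6-C3 are about equally far along at the transition state. On average the two forming bonds stand at 27% of their change in bond order at the transition state, and this is an early transition state.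

What of C2-C3 and C6-N4? The saddle point shows a bond order of 1.57 for C2-C3 at the transition state and a bond order of 1.42 for C6-N4.

What charges do the reacting carbons of partner A carry on the way to the saddle point? C1 has -0.04 e on C1 at the reactant end of the path and 0.06 e on C1 at the transition state. C6 has -0.31 e on C6 at the reactant end of the path and -0.25 e on C6 at the transition state. And those of partner B? C2 has 0.05 e on C2 at the reactant end of the path and 0.04 e on C2 at the transition state. C3 has -0.24 e on C3 at the reactant end of the path and -0.25 e on C3 at the transition state.

How high is the climb to this point? Unless something else is named, an energy here is an enthalpy at ωB97M-V/def2-TZVP on geometries from B3LYP-D3(BJ)/def2-SVP in the gas phase and a barrier is counted from the separated molecules. The calculation gives a barrier of 12.4 kcal/mol above the separated molecules, in enthalpy at ωB97M-V/def2-TZVP//B3LYP-D3(BJ)/def2-SVP in the gas phase.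

What does it cost to bend each partner into shape, and what does their interaction return? The 14.1 kcal/mol of electronic energy to distort partner A, the 6.1 kcal/mol of electronic energy to distort partner B and the electronic interaction energy of -11.5 kcal/mol between them add up to the barrier of 8.7 kcal/mol in electronic energy above the separated molecules at B3LYP-D3(BJ)/def2-SVP in the gas phase.

Where does the step end? The two sides stand apart by a reaction energy of -69.6 kcal/mol between the separate, relaxed molecules of the two sides, in enthalpy at ωB97M-V/def2-TZVP//B3LYP-D3(BJ)/def2-SVP in the gas phase.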